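Question: for `O=[C:8](O)[O:1]N[CH:9]=[CH2:5]>>O=[C:8](O)[CH2:5][CH:9]1N[O:1]1`, how high is the barrier, how long are the changing carbon-oxygen bonds at the saddle point, and where on the path does the transition state lie?

The forecaster's first thought was that the carboxyl carbon would have to leave the oxygen it hangs on and travel to the terminal carbon of the vinyl group. It reasoned that the freed oxygen would swing back onto the inner vinyl carbon and close a small ring with nitrogen. The forecaster pictured this as a shift of an acyl-type carbon coupled to a ring closure, and it thought that such a reorganisation of several bonds through a small cyclic array would be awkward for the orbitals and costly. The forecaster argued that the terminal vinyl carbon could reach for the carboxyl carbon, and that the lone pair on nitrogen would help this bond to begin. It judged that the oxygen would have to give up one carbon and bind the other in the same motion. The barrier was therefore expected to be of the kind that the forecaster associated with rearrangements building a small ring. The forecaster assumed that the step would cost energy overall, and it inferred that this should push the transition state toward the product side. The forecaster concluded that both carbon-oxygen distances should then be stretched to the same length.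

Now the structures and the calculation. The reactant is `[CH2:5]=[CH:9]N[O:1][C:8](=O)O` and the product is `O=[C:8](O)[CH2:5][CH:9]1N[O:1]1`. As drawn, C8-C5 forms, C9-O1 forms and C8-O1 breaks, while C9-C5 drops to a single bond. The product holds a ring of three atoms made of C9, nitrogen and O1. At the saddle point the reacting atoms C8, O1, C9 and C5 make up a ring of four atoms, and the path runs in one stage.

Geometry comes next, starting with the bond that closes the ring. The optimised saddle point has C9-O1 at 1.90 Å at the transition state, on the way to C9-O1 at 1.39 Å at the product end of the path. For this distance, the blind forecast of 1.95 Å for C9-O1 at the transition state is 0.05 Å longer than the calculated value and counts as a hit. The bond to be given up starts as C8-O1 at 1.35 Å at the reactant end of the path, and the saddle point shows C8-O1 at 1.72 Å at the transition state. The forecast of 1.95 Å for C8-O1 is 0.23 Å longer than the calculated value. The new carbon-carbon contact appears as C8-C5 at 1.84 Å.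

The height of the climb is the second part of the question. A word on convention: barriers are counted from the minimum at the reactant end of the path; unless something else is named they are given in electronic energy, in the gas phase, at ωB97M-V/def2-TZVP//B3LYP-D3(BJ)/def2-SVP. Across the three functionals, with the saddle point and the minima on both sides kept as optimised at B3LYP-D3(BJ)/def2-SVP, the barrier in electronic energy above the minimum at the reactant end of the path in the gas phase comes to 69.9 kcal/mol at B3LYP-D3(BJ)/def2-SVP, 71.4 kcal/mol at M06-2X/def2-TZVP and 67.7 kcal/mol at ωB97M-V/def2-TZVP. On the height, then: the blind forecast of 42.0 kcal/mol for the barrier in electronic energy above the minimum at the reactant end of the path at ωB97M-V/def2-TZVP//B3LYP-D3(BJ)/def2-SVP in the gas phase lies 25.7 kcal/mol under the calculated value. The two ends of the path are separated by a reaction energy of 3.8 kcal/mol in electronic energy between the minima at the two ends of the path at ωB97M-V/def2-TZVP//B3LYP-D3(BJ)/def2-SVP in the gas phase.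

What remains is the place of the saddle point on the path, which is read from bond orders; bond orders are Wiberg bond orders in the IAO basis and charges are IAO charges, at B3LYP-D3(BJ)/def2-SVP. For the individual bonds, C8-C5 stands at 56% of its change in bond order at the transition state, C8-O1 stands at 49% of its change in bond order and C9-O1 stands at 32% of its change in bond order. The calculation further finds that on average the three forming and breaking bonds stand at 46% of their change in bond order. Regarding the position of the saddle point, the blind forecast that the transition state would be late does not hold: this is a central transition state.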